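The nitrile oxide `CC[C:6]#[N+:8][O-:4]` carries an ethyl group on C6, and C6 is joined to N8, which in turn bears O4. The two ends of this three-atom unit are C6 and O4. The alkene `[CH2:7]=[C:2](C)F` has two distinct ends as well: C2 bears a methyl group and a fluorine atom, while C7 is a bare methylene. Two ways of joining these ends exist. On the substituted carbon at oxygen path, C6-C7 and O4-C2 form and give `CC[C:6]1=[N:8][O:4][C@:2](C)(F)[CH2:7]1`, in which O4, the methyl group and the fluorine atom all stand on C2. On the substituted carbon at carbon path, C6-C2 and O4-C7 form and give `CC[C:6]1=[N:8][O:4][CH2:7][C@@:2]1(C)F`, in which C6, the methyl group and the fluorine atom stand on C2 while O4 is bonded to the methylene C7. Both paths share these changes: C2-C7 drops to a single bond, and C6-N8, triple as drawn, is double in both products. On both paths the reacting atoms form a ring of five atoms at the transition state.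

What would a forecaster expect from these structures alone? The forecaster thought that C6 would be the electrophilic end of the dipole and O4 the nucleophilic end. The forecaster reasoned that the methyl group and the fluorine atom would both push electron density toward C7. It expected that C6 would seek C7 and that O4 would close onto C2. The forecaster argued that bringing C6 with its ethyl group onto the substituted C2 would cost more than bringing the slimmer O4 there. The forecaster expected that the oxygen lone pairs would begin to interact with the antibonding orbital of the carbon-fluorine bond as O4 approached C2. It judged that the rival arrangement would offer neither of these advantages. The forecaster expected that the substituted carbon at oxygen path would have the lower barrier, and it thought that the two substituents on C2 would widen the gap between the two barriers.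

The level is ωB97M-V/def2-TZVP//B3LYP-D3(BJ)/def2-SVP in the gas phase and the energies are given in electronic energy, unless something else is named; a barrier is counted from the separated molecules. The blind forecast that the substituted carbon at oxygen path would have the lower barrier holds: the barrier in electronic energy above the separated molecules at ωB97M-V/def2-TZVP//B3LYP-D3(BJ)/def2-SVP in the gas phase on the substituted carbon at carbon path, 19.3 kcal/mol, is higher than that on the substituted carbon at oxygen path, 14.8 kcal/mol. On the size of the separation, the blind forecast of 4.0 kcal/mol for the gap by which the substituted carbon at oxygen path would lie below the other, both barriers taken in electronic energy above the separated molecules at ωB97M-V/def2-TZVP//B3LYP-D3(BJ)/def2-SVP in the gas phase, came out 0.5 kcal/mol too small, which counts as a hit.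

In the calculation, the substituted carbon at oxygen path is favoured over the substituted carbon at carbon path, of the paths computed, and the barrier in electronic energy above the separated molecules at ωB97M-V/def2-TZVP//B3LYP-D3(BJ)/def2-SVP in the gas phase of the substituted carbon at oxygen path lies 4.5 kcal/mol below that of the substituted carbon at carbon path. The same two transition states carry a second pair of barriers: the barrier in electronic energy above the separated molecules at B3LYP-D3(BJ)/def2-SVP in the gas phase on the substituted carbon at carbon path, 14.5 kcal/mol, is higher than that on the substituted carbon at oxygen path, 10.2 kcal/mol. The two products stand apart as well: the reaction energy in electronic energy between the separate, relaxed molecules of the two sides at ωB97M-V/def2-TZVP//B3LYP-D3(BJ)/def2-SVP in the gas phase on the substituted carbon at oxygen path, -57.1 kcal/mol, is lower than that on the substituted carbon at carbon path, -45.9 kcal/mol.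

The next question is what separates the two transition states. By bond order is meant the Wiberg bond order in the IAO basis, by charge the IAO charge, at B3LYP-D3(BJ)/def2-SVP. The transition state is early in both paths. On the progress of bond making, the mean share of their change in bond order that the two forming bonds have made at the transition state of the substituted carbon at oxygen path, 24%, is smaller than that at the transition state of the substituted carbon at carbon path, 30%. As for the balance between the new bonds of each path, the synchronicity at the transition state of the substituted carbon at carbon path, 0.91, is larger than that at the transition state of the substituted carbon at oxygen path, 0.78.

The charges come next, beginning with the two alkene carbons. The calculation places 0.34 e on C2 at the transition state of the substituted carbon at oxygen path and -0.37 e on C7. The other path has 0.26 e on C2 at the transition state of the substituted carbon at carbon path and -0.29 e on C7. At the carbon end of the nitrile oxide, the charge on C6 at the transition state of the substituted carbon at carbon path, 0.03 e, and that at the transition state of the substituted carbon at oxygen path, 0.04 e, are about the same. At its oxygen end, the charge on O4 at the transition state of the substituted carbon at carbon path, -0.31 e, is more positive than that at the transition state of the substituted carbon at oxygen path, -0.36 e.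

Does the charge on O4 at the transition state go along with the barrier here?

In this pair the lower barrier in electronic energy above the separated molecules at ωB97M-V/def2-TZVP//B3LYP-D3(BJ)/def2-SVP in the gas phase goes with the more negative charge on O4 at the transition state.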